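In the nitrone `C=C/[CH:2]=[N+:3](/C)[O-:4]`, C2 carries a vinyl group and a hydrogen and is double-bonded to N3. N3 bears a methyl group and the formal positive charge, while O4 bears the formal negative charge and has no other substituent. The alkyne `CC[C:7]#[CH:1]` has an ethyl group on C7 and a hydrogen on C1. The reacting ends of the nitrone are C2 and O4, those of the alkyne are C7 and C1, and two orientations can join them. In the substituted carbon at carbon path, `C=C/[CH:2]=[N+:3](/C)[O-:4].CC[C:7]#[CH:1]>>C=C[C@@H:2]1[N:3](C)[O:4][CH:1]=[C:7]1CC`, C2-C7 and O4-C1 form. In the substituted carbon at oxygen path, `C=C/[CH:2]=[N+:3](/C)[O-:4].CC[C:7]#[CH:1]>>C=C[C@H:2]1[N:3](C)[O:4][C:7](CC)=[CH:1]1`, C2-C1 and O4-C7 form. Either way the drawn product is a ring of five atoms: C2, N3, O4 and both alkyne carbons. C2-N3 drops to a single bond, C7-C1 drops to a double bond, and the formal charges disappear. C2 becomes a saturated ring carbon that still carries the vinyl group. The two products differ in one respect: the ethyl-bearing ring carbon is bonded to C2 in one and to O4 in the other. The mirror-image configurations drawn at C2 are arbitrary, since each path gives both enantiomers.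

From these structures the forecaster reasoned that the ethyl-bearing C7 would get in the way of the vinyl group on C2 and the methyl group on N3. It reasoned that pairing C2 with the bare C1 and sending C7 to the small oxygen end would avoid that. The forecaster also thought that C7 would hold the larger coefficient of the alkyne's filled orbital (probably a mistake, as an alkyl group usually puts it on the terminal carbon, C1) and that C7 would take on the more positive character. That carbon should then pair well with the negatively charged O4. In the forecaster's view, C1 would have the larger coefficient of the empty orbital (probably also a mistake, as that usually lies on the substituted carbon, C7) and should be the better match for C2. The forecaster reasoned that both effects would point the same way. The forecaster expected that the substituted carbon at oxygen path would have the lower barrier. It thought that an ethyl group would be a weak donor of moderate size, and it guessed a value for the gap between the two barriers.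

The setting, unless another is named: electronic energy, ωB97M-V/def2-TZVP//B3LYP-D3(BJ)/def2-SVP, the gas phase, with a barrier measured from the separated molecules. Concerning the order of the two barriers, the blind forecast that the substituted carbon at oxygen path would have the lower barrier holds: the barrier in electronic energy above the separated molecules at ωB97M-V/def2-TZVP//B3LYP-D3(BJ)/def2-SVP in the gas phase on the substituted carbon at carbon path, 16.0 kcal/mol, is higher than that on the substituted carbon at oxygen path, 14.5 kcal/mol. The blind forecast of 2.2 kcal/mol for the gap by which the substituted carbon at oxygen path would lie below the other, both barriers taken in electronic energy above the separated molecules at ωB97M-V/def2-TZVP//B3LYP-D3(BJ)/def2-SVP in the gas phase, came out 0.7 kcal/mol too large, which counts as a hit. The substituted carbon at oxygen path is favoured over the substituted carbon at carbon path, of the paths computed, and the barrier in electronic energy above the separated molecules at ωB97M-V/def2-TZVP//B3LYP-D3(BJ)/def2-SVP in the gas phase of the substituted carbon at oxygen path lies 1.5 kcal/mol below that of the substituted carbon at carbon path.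

What do the two saddle points look like? In each of them the reacting atoms form a ring of five atoms, and both new bonds are made in the same step. How far have these bonds come at each saddle point? The measure here is the bond order, and the bond orders are of Wiberg's kind, in the IAO basis, at B3LYP-D3(BJ)/def2-SVP. C2-C7 stands at 32% of its change in bond order at the transition state of the substituted carbon at carbon path, and O4-C1 stands at 35% of its change in bond order. O4-C1 and C2-C7 are about equally far along at the transition state of the substituted carbon at carbon path. On the other path, C2-C1 stands at 34% of its change in bond order at the transition state of the substituted carbon at oxygen path, and O4-C7 stands at 31% of its change in bond order. The transition state is early in both paths. The two paths are about the same in the mean share of their change in bond order that the two forming bonds have made and the synchronicity, all at the transition state.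

The two paths can also be set side by side at their products, the two rings with the ethyl group in different positions. The reaction energy in electronic energy between the separate, relaxed molecules of the two sides at ωB97M-V/def2-TZVP//B3LYP-D3(BJ)/def2-SVP in the gas phase on the substituted carbon at oxygen path, -46.8 kcal/mol, is lower than that on the substituted carbon at carbon path, -43.8 kcal/mol. One further comparison concerns the method that supplied the geometries: the barrier in electronic energy above the separated molecules at B3LYP-D3(BJ)/def2-SVP in the gas phase on the substituted carbon at carbon path, 12.0 kcal/mol, and that on the substituted carbon at oxygen path, 11.0 kcal/mol, are about the same.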